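As drawn in `C=[C:4](C)[CH:6]=O.N/[CH:7]=[CH:5]\O>>C=[C:4](C)[CH:5](O)[CH:7](N)[CH:6]=O`, C6 is the carbon of an aldehyde group, C4 next to it carries a methyl group and a methylene end, C7 bears an amino group and C5 bears a hydroxyl group. Two carbon-carbon bonds form, a carbon-carbon bond breaks and a carbon-carbon double bond becomes a single bond: this step and the other members of its class, steps that start from two molecules, taken from a public data set and computed anew, share this pattern of bonds. In the steps of one class the same bonds change and the same ones share an atom; the members have at most 10 non-hydrogen atoms. One reactant is an unsaturated aldehyde in which the single bond C4-C6 links the alkene carbon C4 to the aldehyde carbon. The other reactant is an alkene with the double bond C5-C7, and each of its two carbons also carries one hydrogen. C4 and C6 belong to the aldehyde molecule, and C5 and C7 belong to the alkene molecule, so each new bond joins one molecule to the other. C4-C5 forms and C6-C7 forms, C4-C6 breaks, and C5-C7 drops to a single bond. At the saddle point the reacting atoms C4, C5, C7 and C6 form a ring of four atoms. In the open-chain product, C4 bears C5 in place of the aldehyde carbon, C5 is a saturated carbon with its hydroxyl group, and C7 is a saturated carbon that holds both the amino group and the aldehyde group. Both barriers count from the separated molecules, at B3LYP-D3(BJ)/def2-SVP in the gas phase, with geometries and harmonic frequencies of that level; in this class two molecules meet at the saddle point. Zero-point energy is what a molecule's vibrations keep at absolute zero; a barrier takes in its change from starting point to saddle point. For this step the calculation gives 45.0 kcal/mol in electronic energy and 45.6 kcal/mol with zero-point energy: its correction is +0.6 kcal/mol. In the 186 steps counted for this class the median correction is +0.9 kcal/mol, four in five from +0.1 kcal/mol to +1.5 kcal/mol; this step's correction lies inside that range. With 0.9 kcal/mol added, the electronic barrier met the barrier with zero-point energy within 0.8 kcal/mol in at least four of five counted steps; the same serves for a further step of the class. Here: 45.0 kcal/mol plus 0.9 kcal/mol makes 45.9 kcal/mol, against 45.6 kcal/mol computed: 0.3 kcal/mol apart, inside the margin.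

How often such an estimate holds was counted on some computed cases of the class; for further cases it may hold less often.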